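Look at what sits on the reacting atoms in `C[c:8]1[n:11][n:7][cH:2][n:9][n:1]1.CS[C:4]#[C:10]C>>CS[C:4]1=[C:10](C)[C@:8]2(C)[N:11]=[N:7][C@H:2]1[N:9]=[N:1]2`. The step drawn here, read from left to right, is a Diels-Alder reaction of an azine with an alkyne. The azine `C[c:8]1[n:11][n:7][cH:2][n:9][n:1]1` is a six-membered ring of four nitrogens and two carbons, a methyl tetrazine. What do you find on its two reacting carbons? C8 bears a methyl group and C2 bears a hydrogen, and each stands between two ring nitrogens: N1 and N11 beside C8, N7 and N9 beside C2. The alkyne `C[C:10]#[C:4]SC` has a methylsulfanyl group on C4 and a methyl group on C10. And the product `CS[C:4]1=[C:10](C)[C@:8]2(C)[N:11]=[N:7][C@H:2]1[N:9]=[N:1]2`? It is a bridged bicycle with C8 and C2 as its bridgeheads, linked by three two-atom bridges: C10 and C4, N11 and N7, N1 and N9. Which bonds are new? Two bonds form, C8-C10 and C2-C4, and none breaks. C10-C4, the triple bond of the alkyne, is a double bond in the product. Inside the former azine ring, N1-N9 rises to a double bond, and N11-N7 rises to a double bond too. C8-N1, C8-N11, N9-C2 and N7-C2 each drop to a single bond. The comparison is of electronic energies in the gas phase; the two levels differ in how the energy is computed, not in the structures: the geometries are those of B3LYP-D3(BJ)/def2-SVP; reaction energies are differences between the separate, relaxed molecules of the two sides. At B3LYP-D3(BJ)/def2-SVP this step's reaction energy is -39.1 kcal/mol; at B3LYP-D3(BJ)/def2-TZVP it is -33.5 kcal/mol; the shift is +5.6 kcal/mol. Within the class, over 182 counted steps, shifts run from +4.1 kcal/mol to +6.1 kcal/mol in eight cases of ten, with a median of +5.2 kcal/mol; this step, one of those counted, lies inside that span. Given a further step of the class, the estimate of the reaction energy at B3LYP-D3(BJ)/def2-TZVP is the value at B3LYP-D3(BJ)/def2-SVP plus 5.2 kcal/mol; 1.1 kcal/mol is the margin, that span's farthest reach from its median; it is the shift's spread that the margin measures: how near either level comes to the true value is another matter. Worked on this step, -39.1 kcal/mol plus 5.2 kcal/mol makes -33.9 kcal/mol; the value computed at B3LYP-D3(BJ)/def2-TZVP is -33.5 kcal/mol, 0.4 kcal/mol away, inside the margin; if the 5.2 kcal/mol is left out, the gap comes to 5.6 kcal/mol.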